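Exam question: in `C[C:9](=O)[N:3](C)/[C:2](C)=[N:4]/c1cc(F)cc(F)c1>>C[C:9](=O)[N:4](c1cc(F)cc(F)c1)/[C:2](C)=[N:3]/C`, what must happen at the bond C9-N4, to be made, and at the bond C9-N3, to be broken, for the one acylated amidine to become the other?

As drawn, from left to right, this step is a 1,3-shift of an acyl group between the two nitrogens of an amidine.

C9-N4 forms and C9-N3 breaks, and C9 is the atom common to both bonds. C9 is the carbonyl carbon of an acetyl group: it bears its oxygen by a double bond and a methyl group, and both stay on it on either side of the reaction. In the reactant, C9 is bonded to N3. N3 also bears a methyl group and is joined by a single bond to C2, so it has three carbon neighbours and carries no hydrogen. C2 is the middle carbon of the amidine: it bears a methyl group, and it is joined to N3 by that single bond and to N4 by a double bond. Beyond C2, N4 bears one substituent, an aryl group: a phenyl ring with two fluorine atoms, each meta to the ring carbon bonded to N4. The chain N3, C2, N4 links the two nitrogens, and C9 is bonded to one end of it.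

Two further bonds change within that chain. N3-C2 rises to a double bond. C2-N4 drops to a single bond. All four changes lie among C9, N3, C2 and N4. In the product `C/[N:3]=[C:2](\C)[N:4]([C:9](C)=O)c1cc(F)cc(F)c1`, N4 now bears the acetyl group, the aryl ring and C2, and N3, doubly bonded to C2, bears the methyl group alone.

B3LYP-D3(BJ)/def2-SVP for energies, geometries and harmonic frequencies alike, an ideal gas at 298.15 K and 1 atm; in this class one molecule passes through the saddle point, and barriers count from the reactant at its lowest located minimum. From electronic to Gibbs free energy a barrier adds three changes: zero-point energy, thermal enthalpy, and entropy times minus the temperature. A correction of -0.6 kcal/mol leads from 30.3 kcal/mol in electronic energy to 29.7 kcal/mol in free energy. 59 reactions counted for the class: a median correction of -1.3 kcal/mol, four in five between -2.1 kcal/mol and -0.5 kcal/mol; here it lies inside that range. What to try on a further reaction of the class: take off 1.3 kcal/mol, allow a margin of 0.8 kcal/mol; at least four cases in five stayed inside that. 30.3 kcal/mol less 1.3 kcal/mol leaves 29.0 kcal/mol; computed: 29.7 kcal/mol; the gap, 0.7 kcal/mol, lies inside the margin.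

How often such an estimate holds was counted on some computed cases of the class; for further cases it may hold less often.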